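`F[C:8](=[CH2:5])[CH:3]=[O:1].CCO[CH:4]=[CH2:2]>>CCO[C@H:4]1[O:1][CH:3]=[C:8](F)[CH2:5][CH2:2]1`

`Cl[C:8](=[CH2:5])[CH:3]=[O:1].CCO[CH:4]=[CH2:2]>>CCO[C@H:4]1[O:1][CH:3]=[C:8](Cl)[CH2:5][CH2:2]1`

As drawn, from left to right, either reaction is a hetero-Diels-Alder reaction of a heterodiene with an alkene.

In both reactions the partner of the heterodiene is the same molecule, ethyl vinyl ether: C2 and C4 are joined by a double bond, C2 is a methylene end, and C4 carries the ethoxy group. The heterodiene in both is a chain of four atoms, O1, C3, C8 and C5: an aldehyde whose carbonyl carbon C3 is bonded to C8, with C8 doubly bonded to the methylene end C5. Two new bonds form, C5-C2 joining the two methylene ends and O1-C4 joining the aldehyde oxygen to the carbon that bears the ethoxy group. C5-C8 drops to a single bond, C3-O1 drops to a single bond, C2-C4 drops to a single bond, and C8-C3 rises to a double bond. The one group that differs is the halogen on C8: fluorine in the fluoro member, chlorine in the chloro member. C8 forms neither new bond; it stands next to C5, and the halogen stays on it throughout. Each product is a six-membered ring of O1, C3, C8, C5, C2 and C4, with the ethoxy group on C4 and the halogen on C8.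

Two barriers that lie 1.0 kcal/mol or less apart count as too close to call; the energies in both media rest on the geometries optimised in the gas phase; both members' barriers are counted from the separated molecules; the kind of energy and the level stay the same throughout: electronic energy, at B3LYP-D3(BJ)/def2-SVP. For the fluoro member the barrier in the gas phase is 11.7 kcal/mol, for the chloro member it is 8.2 kcal/mol: the two lie 3.5 kcal/mol apart, and the chloro member has the lower barrier. The fluoro member's barrier stands at 11.2 kcal/mol and the chloro member's at 7.4 kcal/mol in a conductor-like polarizable continuum model of toluene, a gap of 3.8 kcal/mol with the chloro member as the lower. The change from the gas phase to the conductor-like model of toluene moves the fluoro member's barrier by -0.5 kcal/mol and the chloro member's by -0.8 kcal/mol; taken as the chloro member's barrier less the fluoro member's, the gap is -3.5 kcal/mol in the gas phase and -3.8 kcal/mol in the conductor-like model of toluene, a move of 0.3 kcal/mol. Taking the counted pairs of the class together, 110 pairs of 138 reactions, a barrier's move has a median size of 0.5 kcal/mol, a gap's move one of 0.2 kcal/mol, and eight of ten gaps move by no more than 0.6 kcal/mol; of the 65 pairs whose gap is called in the gas phase, the order is kept in the conductor-like model of toluene by 63, turned round by none and too close to call for 2; this pair is among those counted. As for a further pair of this class, carry the gap over from the gas phase to the conductor-like model of toluene unchanged and allow 0.6 kcal/mol, which covers eight cases of ten; a single barrier is another matter: its median move, 0.5 kcal/mol, is at least twice the gap's, 0.2 kcal/mol; how true the continuum model is lies outside these numbers. For this pair the gap's move is 0.3 kcal/mol: within the 0.6 kcal/mol of eight in ten; and the order stands: the lower barrier is the chloro member's in the gas phase and in the conductor-like model of toluene.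

How often such an estimate holds was counted on some computed cases of the class; for further cases it may hold less often.

Outside that comparison, on the same geometries, the more reliable ωB97M-V/def2-TZVP gives gas-phase barriers of 19.8 kcal/mol for the fluoro member and 15.6 kcal/mol for the chloro member.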